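`CC(C)(C)[C:8]1=[CH:9][C@:7]2(C)[N:3]=[N:5][C@H:2]1[N:11]=[N:4]2>>CC(C)(C)[c:8]1[cH:2][n:5][n:3][c:7](C)[cH:9]1.[N:11]#[N:4]`

`CC[C:8]1=[CH:9][C@:7]2(C)[N:3]=[N:5][C@H:2]1[N:11]=[N:4]2>>CC[c:8]1[cH:2][n:5][n:3][c:7](C)[cH:9]1.[N:11]#[N:4]`

Taken from left to right as drawn, the one reaction is a retro-Diels-Alder loss of dinitrogen from the bicyclic adduct of an azine and an alkyne and so is the other.

The one change between the two structures is the group on C8: a tert-butyl group in the tert-butyl member, an ethyl group in the ethyl member. On the left-hand side of each reaction stands a single bicyclic molecule. Its bridgeheads C2 and C7 are linked by three bridges of two atoms each: C8 and C9, N5 and N3, N11 and N4. On the right-hand side stand two molecules: a six-membered ring of C8, C2, N5, N3, C7 and C9, and dinitrogen, made up of N11 and N4. In both members C7-N4 and N11-C2 break, and no bond forms between atoms that are unbonded on the left-hand side. N4-N11 rises to a triple bond. C7-N3, C7-C9, C2-N5 and C2-C8 gain double-bond character in the ring, and N5-N3 and C8-C9, double bonds on the left-hand side, are ring bonds on the right-hand side. On the left-hand side the varied group stands on C8, an end of C2-C8 and next to C2, the atom that loses N11-C2. On the right-hand side it stands on the same atom, a ring carbon between C2 and C9.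

The reaction energies compared are electronic ones, from the single level B3LYP-D3(BJ)/def2-SVP; for both members the reaction energy is taken between the separate, relaxed molecules of the two sides, right-hand side less left-hand side; in the solvent model no structure is relaxed again: reactants and products stand as optimised in the gas phase; a difference of 1.0 kcal/mol or less is too close to call; above that, the lower reaction energy is the more negative or less positive one.

The reaction energies in the gas phase are -57.7 kcal/mol (the tert-butyl member) and -58.9 kcal/mol (the ethyl member); the difference comes to 1.2 kcal/mol, and the lower value belongs to the ethyl member.

In a conductor-like polarizable continuum model of acetonitrile, -59.5 kcal/mol is computed as the reaction energy of the tert-butyl member, -60.6 kcal/mol as that of the ethyl member; the two differ by 1.1 kcal/mol, with the ethyl member the lower.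

On paper, the ethyl member's reaction forwards and the tert-butyl member's backwards add up to an exchange, whose energy is the ethyl member's reaction energy less the tert-butyl member's.

As the medium changes, the tert-butyl member's reaction energy shifts by -1.8 kcal/mol, the ethyl member's by -1.7 kcal/mol; the difference reads -1.2 kcal/mol in the gas phase and -1.1 kcal/mol in the conductor-like model of acetonitrile and so changes by 0.1 kcal/mol.

In this class, where 48 pairs of 35 reactions are counted, signs aside, the median is 1.8 kcal/mol for a reaction energy's shift and 0.2 kcal/mol for a difference's change, and 0.5 kcal/mol bounds the change in eight pairs out of ten; for the 26 pairs that can be ranked in the gas phase, the ranking in the conductor-like model of acetonitrile is the same in 25, reversed in none and too close to call in 1; this pair was itself counted.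

Looking ahead to the next pair of this class, the difference in the conductor-like model of acetonitrile can be put equal to the one in the gas phase, a rule that is off by 0.5 kcal/mol or less eight times out of ten; in 25 of the 26 ranked pairs the lower member stays the same; the 0.2 kcal/mol of a difference compares with 1.8 kcal/mol for a reaction energy on its own: at least double; what is measured is the change of medium, not the error of the continuum model.

This pair: a change of 0.1 kcal/mol in the difference, within the 0.5 kcal/mol that covers eight pairs in ten; in the gas phase as in the conductor-like model of acetonitrile, the lower reaction energy belongs to the ethyl member.

How often such an estimate holds was counted on some computed cases of the class; for further cases it may hold less often.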